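A: Start with `C#[C:4][CH2:3][NH:7][C:8](N)=[O:2]`. C3 is a methylene group between the alkyne carbon C4 and the nitrogen N7. N7 carries one hydrogen and is bonded to the carbonyl carbon C8, which also holds an amino group and the oxygen O2. C4 is triply bonded to a terminal carbon with one hydrogen.

B: And the product?

A: `C#[C:4][O:2]/[C:8](N)=[NH+:7]\[CH2-:3]`. The ethynyl group now sits on O2. C3 stays on N7 as a methylene end drawn with a negative formal charge, and N7 is drawn with a positive one.

B: So the bookkeeping is C4-O2 forms and C3-C4 breaks.

A: Yes. As drawn, C8-O2 drops to a single bond as well, and N7-C8 rises to a double bond. The reacting atoms O2, C8, N7, C3 and C4 make up a ring of five atoms at the transition state.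

B: Then my questions. Do the two bond changes at C4 run side by side, or one after the other? Where on the path does the transition state lie? How high is the barrier?

A: Two conventions before any number. On the electronic side, the bond orders are of Wiberg's kind, in the IAO basis and the charges are IAO charges. On the energy side, energies are given in electronic energy at B3LYP-D3(BJ)/def2-SVP in the gas phase, unless something else is named, and a barrier is counted from the minimum at the reactant end of the path.

B: Take the sequence at C4.

A: In the calculation, along the path C3-C4 lags behind C4-O2.

B: Show me C4 at a point where it still has both neighbours to look at, O2 on one side and C3 on the other.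

A: The computed path has such a point: 75% into the stretch of the path in which the bonds change, the electronic energy at B3LYP-D3(BJ)/def2-SVP in the gas phase stands at 97.8 kcal/mol above the minimum at the reactant end of the path; C4-O2 is 1.42 Å long (bond order 0.90), C3-C4 is 2.22 Å long (0.41).

B: Where is the top from there?

A: On the same scale, the transition state comes at 82% of the stretch of the path in which the bonds change.

B: And its height?

A: The path's own top amounts to a 99.3 kcal/mol barrier in electronic energy above the minimum at the reactant end of the path at B3LYP-D3(BJ)/def2-SVP in the gas phase.

B: Is there a second opinion on the same geometries?

A: A single-point energy there yields a 107.1 kcal/mol barrier in electronic energy above the minimum at the reactant end of the path at ωB97M-V/def2-TZVP//B3LYP-D3(BJ)/def2-SVP in the gas phase.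

B: Past the top, what remains to look at is the distance between the methylene carbon and the alkyne carbon, and the bond from O2 to C4 in the ynol ether unit. What does the product end of the stretch look like?

A: Close to that end, 99% into the stretch of the path in which the bonds change, the electronic energy at B3LYP-D3(BJ)/def2-SVP in the gas phase stands at 94.1 kcal/mol above the minimum at the reactant end of the path; C4-O2 is 1.33 Å long (bond order 1.10), C3-C4 is 2.59 Å long (0.07).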